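Let us start with what is drawn. On the board is `C[C:2](C)=[C:8](N)/[CH:7]=[CH:6]/N>>C[C:2]1(C)[C:8](N)=[CH:7][CH:6]1N`, and beside it the same skeleton with a hydroxy group where the amino group on C8 stands, `C[C:2](C)=[C:8](O)/[CH:7]=[CH:6]/N>>C[C:2]1(C)[C:8](O)=[CH:7][CH:6]1N`. Four carbons react: C2, C8, C7 and C6. C2 carries two methyl groups, C6 carries an amino group in both members, and C7 carries only hydrogen. The new bond C2-C6 forms and a four-membered ring closes. C2-C8 drops to a single bond, C8-C7 rises to a double bond, and C7-C6 drops to a single bond. The group we vary sits on C8, an inner carbon of the chain, next to the terminus C2 and not itself an end of the new bond.

What would one expect from these drawings alone? The forecaster reasoned that the group on C8 pushes its lone pair into the four-carbon unit. It thought that the two methyl groups on C2 would twist this group in the reactant and weaken its donation there. At the transition state the group on C8 should line up with the double bond developing toward C7, and a stronger donor would profit from this to a greater degree. The forecaster judged the amino group to be the stronger donor of the two. The amino group on C6 was expected to make no distinction between the members. The forecaster reasoned that the effect should stay small, since the varied group is one bond away from the new bond.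

Now we need energies, and we fix the convention once: energies are given in electronic energy at ωB97M-V/def2-TZVP//B3LYP-D3(BJ)/def2-SVP in the gas phase, unless something else is named, and a barrier is counted from the minimum at the reactant end of the path. On the question of which member closes over which barrier, the blind forecast that the amino member would have the lower barrier holds: the barrier in electronic energy above the minimum at the reactant end of the path at ωB97M-V/def2-TZVP//B3LYP-D3(BJ)/def2-SVP in the gas phase for the amino member, 33.2 kcal/mol, is lower than that for the hydroxy member, 34.9 kcal/mol. Going from one member to the other, the calculation gives that the barrier in electronic energy above the minimum at the reactant end of the path at ωB97M-V/def2-TZVP//B3LYP-D3(BJ)/def2-SVP in the gas phase of the hydroxy member lies 1.7 kcal/mol above that of the amino member. On the size of that gap, the blind forecast of 2.0 kcal/mol for the gap by which the amino member would lie below the other, both barriers taken in electronic energy above the minimum at the reactant end of the path at ωB97M-V/def2-TZVP//B3LYP-D3(BJ)/def2-SVP in the gas phase, came out 0.3 kcal/mol too large, which counts as a hit.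

Next we look at the two saddle points. For the position along the path, the calculation gives that the transition state is central in both members. Before we speak of charges, a word on what they are: the bond orders are of Wiberg's kind, in the IAO basis and the charges are IAO charges, at B3LYP-D3(BJ)/def2-SVP. For the two ends of the new bond, the calculation gives that the two members are about the same in the charge on C2 and the charge on C6, all at the transition state.

Where does each step end? According to the calculation, the reaction energy in electronic energy between the minima at the two ends of the path at ωB97M-V/def2-TZVP//B3LYP-D3(BJ)/def2-SVP in the gas phase for the hydroxy member, 7.3 kcal/mol, is higher than that for the amino member, 5.0 kcal/mol.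

One more look, at the level of the geometries themselves. There the calculation gives a barrier of 31.5 kcal/mol in electronic energy above the minimum at the reactant end of the path at B3LYP-D3(BJ)/def2-SVP in the gas phase for the amino member. Its counterpart is a barrier of 33.7 kcal/mol in electronic energy above the minimum at the reactant end of the path at B3LYP-D3(BJ)/def2-SVP in the gas phase for the hydroxy member.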